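`c1c(C)nc2nc(nn2c1N[c:8]1[cH:2][cH:5]c(c(c1)Cl)O)SCc1[nH]c2c(cccc2)n1.F[C:4](F)F`

The question is how high the barrier of this step is and how long C2-C4 is at its transition state: `c1c(C)nc2nc(nn2c1N[c:8]1[cH:2][cH:5]c(c(c1)Cl)O)SCc1[nH]c2c(cccc2)n1.F[C:4](F)F>>c1c(C)nc2nc(nn2c1N[C:8]1[C@H:2]([C:4](F)(F)F)[CH:5]C(=C(C=1)Cl)O)SCc1nc2c([nH]1)cccc2`. The forecaster could see the structures, the bonds that change and what was asked; it could see no number of the calculation.

The drawing shows an addition of a small carbon radical to a ring carbon of a six-membered aromatic ring.

In the substrate, C2 is a ring carbon bearing hydrogen, bonded to C5 and to C8, and C8 carries the amino nitrogen. In the product, C2 also carries the trifluoromethyl group through the new bond C2-C4. C2-C5 and C8-C2 each drop to a single bond, and C5 is drawn as the radical carbon.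

The forecaster pictured the trifluoromethyl radical as strongly electrophilic. It reasoned that this radical would attack an electron-rich ring readily. The forecaster thought the nitrogen on C8 and the hydroxyl group would activate the ring. It judged the nitrogen somewhat less donating than in a simple aniline, since its lone pair would be shared with the electron-poor fused ring system. Even so, it expected polar charge transfer from the ring to the radical to lower the barrier relative to benzene. Attractive dispersion from the large substrate should pull the saddle point down further. The forecaster argued that the loss of the aromatic ring would keep the barrier from vanishing entirely. It concluded that the step would release a great deal of energy. It inferred an early transition state, with the forming C2-C4 bond remaining long.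

Now to the calculation: the zero is the separated molecules, in gas-phase electronic energy. The origin of coordinates and energies is a neural network potential named OrbMol v2.

The addition of the radical to C2 faces a 5.8 kcal/mol barrier. The blind guess of 2.0 kcal/mol for the barrier lies 3.8 kcal/mol under the calculated value. For the step as a whole, the calculation shows a reaction energy of -21.2 kcal/mol, between the separate, relaxed molecules of both sides. One initial conformer stands behind the barrier.

In the geometry, the ring of the substrate shows C2-C5 at 1.38 Å at the start of the path and C8-C2 at 1.39 Å at the path's reactant end. Next come C2-C5 at 1.40 Å in the transition structure and C8-C2 at 1.41 Å in the transition structure. Then come C2-C5 at 1.50 Å at the path's end, C8-C2 at 1.50 Å at the end of the path and C2-C4 at 1.54 Å in the path's last minimum. For the bond that forms, the computed saddle point shows a C2-C4 length of 2.23 Å at the transition state. The forecast of 2.35 Å for C2-C4 is 0.12 Å longer than the calculated value. The potential imitates ωB97M-V/def2-TZVPD. To agree with DFT on steps of this kind, the energy of the separated reactants was raised by four tenths of a kcal/mol.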